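Which bonds have to be made and broken on the way through `C/[N:9]=[N+:2](\C)[N-:1]C(=O)CC#N.C[C:5]#[CH:3]>>C[N:9]1[N:2](C)[N:1](C(=O)CC#N)[C:5](C)=[CH:3]1`? Two bonds form, N9-C3 and N1-C5. N9-N2 drops to a single bond, C3-C5 drops to a double bond, and the drawing shows no bond that breaks.

As drawn, from left to right, this step is a 1,3-dipolar cycloaddition of an azimine to an alkyne.

What is the azimine, atom by atom? It is an open chain of three nitrogen atoms, N9, N2 and N1, in that order. N9 and N2 are joined by a double bond, N2 and N1 by a single one. N2 carries the formal positive charge, N1 the formal negative charge, and the molecule as a whole is neutral.

What sits on those three atoms? N9 bears a methyl group, and N2 bears a methyl group as well. N1 bears an acyl group: the carbonyl carbon is bonded to N1 and to a methylene carbon, and that methylene carbon carries a cyano group.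

What is the alkyne? It is propyne, with three carbon atoms. The triple bond joins C3 and C5. C3 is the terminal carbon and bears a hydrogen, and C5 bears a methyl group.

Which end of the chain meets which end of the alkyne? N9, the end with the methyl group, bonds to C3, the carbon with the hydrogen. N1, the end with the acyl group, bonds to C5, the carbon with the methyl group.

What does the product look like? The chain and the alkyne close to a five-membered ring of three adjacent nitrogen atoms and two carbon atoms, running N9, N2, N1, C5, C3 and back to N9. The one double bond of the ring joins C3 and C5, and the drawing carries no formal charges. Every group stays on its atom: methyl groups on N9, N2 and C5, the acyl group on N1, the hydrogen on C3. The acyl group on N1 and the methyl group on C5 now stand on neighbouring ring atoms. The carbonyl and cyano groups keep their bonds as drawn.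

Where does the change take place? It takes place at N9, N2, N1, C5 and C3. At the saddle point these reacting atoms form a ring of five atoms.

At B3LYP-D3(BJ)/def2-SVP in the gas phase: electronic energies, counted from the complex of the two partners; a bond's progress is the share made of its change in Wiberg bond order between the path's two ends. 13.6 kcal/mol is the barrier, -49.2 kcal/mol the reaction energy. The saddle point has N9-C3 at 2.05 Å (bond order 0.39) and N1-C5 at 2.26 Å (bond order 0.26).

On the mean the two forming bonds have come 31% of their way at the saddle point; the 158 steps of its class computed alike show a median of 30%, eight of ten between 28% and 32%: this step lies at the upper edge of that span, within a point of its end. Cut in two at their median reaction energy, -51.5 kcal/mol, these steps stand so: the more downhill half has its saddle points at a median of 29%, the other half at 30%: within a point of each other: in this class the two halves do not part; this step is of the less downhill half. Three classes, computed alike and ordered by their median reaction energies, each with that median and, behind it, the median of how far the bonds have come at its saddle points: this step's class, 158 steps: -51.5 kcal/mol, 30%; a retro-Diels-Alder loss of an alkene from a bicyclooctadiene to an arene, 43 steps: -10.3 kcal/mol, 50%; a [1,5]-sigmatropic hydrogen shift, 508 steps: -3.4 kcal/mol, 49%. Eight of ten or more of the steps of this step's class keep within 2 points of its median; allow for as much on a next step of the class.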